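Which bonds change in `C/[C:4](O)=[C:6](/C)[NH:7][CH:5]=O>>[H]/[N:7]=[C:6](\C)[C:4](C)(O)[CH:5]=O`, and what can be said about the barrier of that step?

C4-C5 has to be made and N7-C5 has to be broken: one bond forms and one bond breaks. Its class: steps of two public data sets, computed anew, in which bonds between the same elements form, break and change their order in the same pattern.

Take the reactant atom by atom. It is an open chain, an enol whose double bond joins C4 to C6. C4 carries a methyl group and a hydroxyl group. C6 carries a methyl group and the nitrogen N7. N7 bears one hydrogen and is bonded to C5, the carbon of a formyl group, so this end of the molecule is a formamide. C5 bears one hydrogen and a doubly bonded oxygen. Neither side of the reaction has a formal charge, and the two sides hold the same atoms, so the step is an isomerisation.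

Now take the changes. C5 is detached from N7 and joined to C4, the other end of the double bond, so the formyl group passes from nitrogen to carbon. N7-C6 rises to a double bond. C4-C6 drops to a single bond. At the saddle point the reacting atoms C4, C5, N7 and C6 form a ring of four atoms. The hydrogen on N7 stays on N7, and the hydrogen of the hydroxyl group stays on its oxygen.

New in the product are the C4-C5 bond and the double bond between C6 and N7. C4 now bears a methyl group, a hydroxyl group, the formyl carbon C5 and C6, and N7 is the nitrogen of an imine.

Both barriers are electronic energies in the gas phase, counted from the minimum at the reactant end of the path, on geometries from B3LYP-D3(BJ)/def2-SVP. 60.8 kcal/mol at B3LYP/def2-SVP, 60.7 kcal/mol at B3LYP-D3(BJ)/def2-SVP: this step's barrier moves by -0.1 kcal/mol between the two. Eight of ten of the 196 steps of its class computed alike show a move between -1.3 kcal/mol and +0.7 kcal/mol, with a median of -0.1 kcal/mol: this step lies inside that span. A small median move, -0.1 kcal/mol: what counts on a next step of this class computed alike is the allowance, 1.2 kcal/mol around the barrier at B3LYP/def2-SVP with the median added: it held in eight of ten or more of these steps. For this step the sum is 60.7 kcal/mol and the barrier at B3LYP-D3(BJ)/def2-SVP 60.7 kcal/mol: 0.0 kcal/mol apart, within the allowance; with nothing added the two barriers lie 0.1 kcal/mol apart; this step is itself among the 196 steps counted.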